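Notes to self on the carbonyl loss from the ring. What the forecaster could see: the structures, the bonds that change, the level, the medium and what was asked. What it could not see: any number from the calculation.

Drawn out, the step is `COC(=O)[C:5]1=[C:2](N(C)C(C)=O)[N:3](C)[C:1](=[O:7])[C:6]1=[O:10]>>COC(=O)[C:5](/[C:2](N(C)C(C)=O)=[N:3]/C)=[C:6]=[O:10].[C-:1]#[O+:7]`. As drawn, from left to right, this step is a loss of carbon monoxide from a pyrrole-2,3-dione to an imidoylketene.

Reading the labels, the five-membered ring runs C1, C6, C5, C2, N3. C1 carries O7 as a carbonyl and is bonded to both N3 and C6. C6 carries O10 as the neighbouring carbonyl. C5 bears the ester group, C2 bears an acetamido group with a methyl on its nitrogen, and N3 bears a methyl group. Two bonds break, N3-C1 and C1-C6, and C1 leaves with O7 as carbon monoxide. On the product side, C6-C5 rises to a double bond, so C6 is the central carbon of a ketene. N3-C2 rises to a double bond as well, C1-O7 rises to a triple bond, and C5-C2 drops to a single bond.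

The forecaster reasoned that C1-C6 would be the weakest bond in the ring, since it would link two carbonyl carbons. It expected that bond to stretch far ahead and to be largely broken at the saddle point. The forecaster judged N3-C1 to be an amide bond that should be only modestly stretched there. It expected that bond to lengthen substantially only once density from nitrogen swung toward C2 to build the imine. The forecaster concluded that the transition state should be past the midpoint for the first bond and early for the second, and that it should count as central overall. On the energy side, the cost would be cleaving two ring bonds in one step. It expected the acetamido group and the ester to lower the barrier somewhat by delocalizing the developing ketene and imine system.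

Now the saddle point. The optimised structure has a single imaginary frequency of 218i cm-1. Of the stretching of the two breaking bonds in the imaginary mode, N3-C1 makes up 40%, and of the stretching of the two breaking bonds in the imaginary mode, C1-C6 makes up 60%.

Start with N3-C1. The ring begins with an N3-C1 distance of 1.40 Å at the reactant end of the path, and the saddle point has an N3-C1 distance of 2.11 Å at the transition state. The forecast of 1.72 Å for N3-C1 was 0.39 Å too short.

On to the carbonyl-carbonyl link. The ring begins with a C1-C6 distance of 1.56 Å at the reactant end of the path, and the saddle point has a C1-C6 distance of 2.21 Å at the transition state. The forecast of 2.05 Å for C1-C6 was 0.16 Å too short.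

Bond orders come in here. The charges are IAO charges and the bond orders are of Wiberg's kind, in the IAO basis, at B3LYP-D3(BJ)/def2-SVP. The bond order of N3-C1 at the transition state, 0.29, and that of C1-C6, 0.27, are about the same. N3-C1 stands at 73% of its change in bond order at the transition state, and C1-C6 stands at 69% of its change in bond order. The forecast that C1-C6 would run far ahead of N3-C1 does not hold. The two breaking bonds have made 71% of their change in bond order on average, with a synchronicity of 0.97 at the transition state. Along the path the bonds change in one stage. The blind forecast that the transition state would be central does not hold: this is a late transition state.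

The rest of the frame at this point stands with a bond order of 1.69 for N3-C2 at the transition state, a bond order of 1.41 for C6-C5 and a bond order of 1.09 for C5-C2. The two carbon-oxygen bonds show a bond order of 2.34 for C1-O7 and a bond order of 2.03 for C6-O10.

Then the energy. Energies are given in electronic energy at ωB97M-V/def2-TZVP//B3LYP-D3(BJ)/def2-SVP in the gas phase, unless something else is named, and a barrier is counted from the minimum at the reactant end of the path. Across the whole step the calculation has a 23.7 kcal/mol reaction energy in electronic energy between the minima at the two ends of the path at ωB97M-V/def2-TZVP//B3LYP-D3(BJ)/def2-SVP in the gas phase.

A surrounding medium comes next. Going from the gas phase to the SMD (solvation model based on density) continuum model of toluene at B3LYP-D3(BJ)/def2-SVP, in electronic energy, raises the barrier, counted from the reactant at its lowest located minimum, by 4.6 kcal/mol. Going from the gas phase to the SMD (solvation model based on density) continuum model of acetonitrile at B3LYP-D3(BJ)/def2-SVP, in electronic energy, raises the barrier, counted from the reactant at its lowest located minimum, by 7.2 kcal/mol.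

Last, the height of the barrier across methods. With the saddle point and the minima on both sides kept as optimised at B3LYP-D3(BJ)/def2-SVP, the barrier in electronic energy above the minimum at the reactant end of the path in the gas phase comes to 44.1 kcal/mol at B3LYP-D3(BJ)/def2-SVP, 41.5 kcal/mol at B3LYP-D3(BJ)/6-31G(d), 39.6 kcal/mol at B3LYP-D3(BJ)/def2-TZVP, 43.0 kcal/mol at M06-2X/6-31G(d) and 41.4 kcal/mol at ωB97M-V/def2-TZVP. The blind forecast of 31.0 kcal/mol for the barrier in electronic energy above the minimum at the reactant end of the path at ωB97M-V/def2-TZVP//B3LYP-D3(BJ)/def2-SVP in the gas phase was 10.4 kcal/mol too low.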